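Look at the two molecules before anything else. The alkene `[CH2:4]=[CH:2]C(OC)OC` has a terminal double bond, C4-C2: C4 is a methylene end, and C2 carries the carbon that holds two methoxy groups. The partner is `C[C:5](=[O:9])[O:1][OH:6]`, in which the carbonyl carbon C5 is bonded to the carbonyl oxygen O9 and to O1, and O1 is bonded to O6, the oxygen that holds H6.

What has to happen to reach `COC(OC)[C@@H:2]1[CH2:4][O:6]1` and `C[C:5](=[O:1])[OH:9]`? O6 ends up in a three-membered ring with the two alkene carbons, so C4-O6 forms, C2-O6 forms and C4-C2 drops to a single bond. The link O6-O1 breaks. The hydrogen changes oxygens: O6-H6 breaks and H6-O9 forms. In the drawn acid, O1 is now the carbonyl oxygen and O9 bears the hydrogen. All of this is one step with one saddle point.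

How high is that saddle point? You need a convention to read any energy, and here it is: the level is B3LYP-D3(BJ)/def2-SVP in the gas phase and the energies are given in electronic energy, unless something else is named; a barrier is counted from the separated molecules. On its own geometries the calculation finds a 14.1 kcal/mol barrier in electronic energy above the separated molecules at B3LYP-D3(BJ)/def2-SVP in the gas phase. The products lie at a reaction energy in electronic energy between the separate, relaxed molecules of the two sides at B3LYP-D3(BJ)/def2-SVP in the gas phase that comes to -48.7 kcal/mol.

Now the question for today: what do other levels make of the same structures? Nothing is optimised again; the structures stay as they are.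

Keep the name of the method and change the basis set. You then read a 15.4 kcal/mol barrier in electronic energy above the separated molecules at B3LYP-D3(BJ)/def2-TZVP//B3LYP-D3(BJ)/def2-SVP in the gas phase. As for the shift, in electronic energy in the gas phase, the change from B3LYP-D3(BJ)/def2-SVP to B3LYP-D3(BJ)/def2-TZVP//B3LYP-D3(BJ)/def2-SVP raises the barrier, counted from the separated molecules, by 1.2 kcal/mol.

Next comes another pair of levels. The one with the Pople-type basis yields a 27.3 kcal/mol barrier in electronic energy above the separated molecules at M06-2X/6-311+G(d,p)//B3LYP-D3(BJ)/def2-SVP in the gas phase, and in electronic energy in the gas phase, the change from B3LYP-D3(BJ)/def2-SVP to M06-2X/6-311+G(d,p)//B3LYP-D3(BJ)/def2-SVP raises the barrier, counted from the separated molecules, by 13.1 kcal/mol. Its companion shows a 29.5 kcal/mol barrier in electronic energy above the separated molecules at M06-2X/def2-TZVP//B3LYP-D3(BJ)/def2-SVP in the gas phase, and in electronic energy in the gas phase, the change from B3LYP-D3(BJ)/def2-SVP to M06-2X/def2-TZVP//B3LYP-D3(BJ)/def2-SVP raises the barrier, counted from the separated molecules, by 15.4 kcal/mol.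

And the last level of the set? It returns a 25.3 kcal/mol barrier in electronic energy above the separated molecules at ωB97M-V/def2-TZVP//B3LYP-D3(BJ)/def2-SVP in the gas phase, and in electronic energy in the gas phase, the change from B3LYP-D3(BJ)/def2-SVP to ωB97M-V/def2-TZVP//B3LYP-D3(BJ)/def2-SVP raises the barrier, counted from the separated molecules, by 11.1 kcal/mol.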